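`N#CC[N:2]=[N+:4]=[N-:8].C[C:9](C=O)=[CH2:6]>>C[C@:9]1(C=O)[N:8]=[N:4][N:2](CC#N)[CH2:6]1`

`N#CC[N:2]=[N+:4]=[N-:8].C[C:9](C)=[CH2:6]>>C[C:9]1(C)[N:8]=[N:4][N:2](CC#N)[CH2:6]1`

Taken from left to right as drawn, the one reaction is a 1,3-dipolar cycloaddition of an azide to an alkene and so is the other.

Both the formyl member and the methyl member start from the same azide, with its cyanomethyl group on N2 and the nitrogen chain N2, N4, N8, and both use an alkene with a methylene carbon C6 double-bonded to C9, which carries one methyl group. On the left-hand side of the formyl member, that azide stands beside an alkene whose C9 also bears a formyl group. On the left-hand side of the methyl member, the alkene's C9 bears a second methyl group instead. The right-hand side of each reaction is one molecule, built on a five-membered ring of N2, N4, N8, C9 and C6. Two new bonds appear there: N2-C6 forms and N8-C9 forms. C6-C9 drops to a single bond, and so does N2-N4. The formal charges drawn on N4 and N8 are gone. The one group that changes is on C9: formyl in the formyl member, methyl in the methyl member. On each side it sits directly on C9, an atom whose bonds change: on the left a carbon of the double bond, on the right the ring carbon bonded to N8 and C6. The oxygen of the formyl group is attached to that group's carbon, and that carbon to C9.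

The same structures, those optimised at B3LYP-D3(BJ)/def2-SVP, are used at both levels; gas phase and electronic energy are common to the four reaction energies; for both members the reaction energy is taken between the separate, relaxed molecules of the two sides, right-hand side less left-hand side; reaction energies are ranked with their signs, the more negative being the lower, and not ranked at 1.0 kcal/mol or less apart.

At B3LYP/def2-SVP the reaction energy of the formyl member is -20.2 kcal/mol and that of the methyl member -25.1 kcal/mol: the methyl member is lower in reaction energy by 4.9 kcal/mol.

At B3LYP-D3(BJ)/def2-SVP the formyl member shows a reaction energy of -26.7 kcal/mol, the methyl member one of -31.8 kcal/mol, so that the methyl member lies 5.1 kcal/mol lower.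

Run the methyl member's reaction forwards and the formyl member's backwards, on paper: the energy of that exchange is the methyl member's reaction energy less the formyl member's.

Putting B3LYP-D3(BJ)/def2-SVP in place of B3LYP/def2-SVP shifts the formyl member's reaction energy by -6.5 kcal/mol and the methyl member's by -6.7 kcal/mol; the difference was -4.9 kcal/mol and becomes -5.1 kcal/mol: a change of 0.2 kcal/mol.

The count for this class covers 490 pairs built from 505 reactions: one reaction energy shifts by 7.2 kcal/mol and a pair's difference by 0.7 kcal/mol (median sizes); in eight pairs out of ten the difference changes by 1.2 kcal/mol at most; a lower member can be named at B3LYP/def2-SVP in 353 pairs: at B3LYP-D3(BJ)/def2-SVP the same member is lower in 310, the other in none, and the call is too close in 43; this pair was itself counted.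

Given a further pair from this class, the difference at B3LYP/def2-SVP is kept as the estimate at B3LYP-D3(BJ)/def2-SVP, with 1.2 kcal/mol either way covering eight cases out of ten; the lower member stays the lower in 310 of 353 pairs that can be ranked; one reaction energy alone shifts by 7.2 kcal/mol in the median, at least double the 0.7 kcal/mol of a difference; the 1.2 kcal/mol reflects how the differences scatter, not how accurate either level is.

For this pair the rule is off by 0.2 kcal/mol, a miss within the 1.2 kcal/mol that covers eight pairs in ten; the methyl member stays the lower member, at B3LYP/def2-SVP and at B3LYP-D3(BJ)/def2-SVP.

How often such an estimate holds was counted on some computed cases of the class; for further cases it may hold less often.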